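In `FC(F)(F)c1cccc([N:2]=[N+:6]=[N-:9])c1.C[C:7]#[C:4]Br>>C[c:7]1[n:2](-c2cccc(C(F)(F)F)c2)[n:6][n:9][c:4]1Br`, the bonds that have to be made are N2-C7 and N9-C4, and the drawing shows none that is broken outright. As drawn, from left to right, this step is a 1,3-dipolar cycloaddition of an azide to an alkyne. The azide `[N-:9]=[N+:6]=[N:2]c1cccc(C(F)(F)F)c1` is a chain of three nitrogen atoms attached to a benzene ring, and the chain is drawn with two double bonds. N2 is the atom attached to the ring. N6 is the central atom of the chain and carries the formal positive charge, and N9 is the terminal atom and carries the formal negative charge. The benzene ring also carries a trifluoromethyl group, meta to the azide. The alkyne `C[C:7]#[C:4]Br` is a three-carbon chain with a triple bond, C7-C4, and its two alkyne carbons bear different substituents: C7 bears a methyl group, and C4 bears a bromine atom. The product `C[c:7]1[c:4](Br)[n:9][n:6][n:2]1-c1cccc(C(F)(F)F)c1` has a new five-membered ring, closed by N2-C7 and N9-C4 and made up of N2, N6, N9, C4 and C7. C7-C4, triple in the alkyne, and N2-N6 and N6-N9, double in the azide, are now bonds of that ring. In it, N2 bears the substituted benzene ring, C7 bears the methyl group, and C4 bears the bromine atom, with N2 next to the methyl-bearing carbon and N9 next to the bromine-bearing carbon. B3LYP-D3(BJ)/def2-SVP, gas phase, for energies, geometries and harmonic frequencies alike; in this class two molecules meet at the saddle point, and both barriers count from the separated molecules. A barrier with zero-point energy is the electronic barrier plus the change in the energy that vibrations retain at absolute zero. This step's barrier is 15.8 kcal/mol in electronic energy and 16.4 kcal/mol with zero-point energy: a correction of +0.6 kcal/mol. The class is counted over 177 steps: their median correction is +0.7 kcal/mol, and four in five of them fall between +0.5 kcal/mol and +0.9 kcal/mol; the step told here lies inside that range. On a further step of the class add 0.7 kcal/mol to the electronic barrier and keep a margin of 0.2 kcal/mol: that held in at least four of five counted steps. This step's own sum, 16.5 kcal/mol, misses the computed 16.4 kcal/mol by 0.1 kcal/mol: inside the margin.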